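Notes on one step, for later use: `C[C:3]1(C)[CH:8]=[CH:9][C:4](c2ccc(Cl)cc2)=[CH:5][S:7]1>>C[C:3](C)=[CH:8]/[CH:9]=[C:4](/c1ccc(Cl)cc1)[CH:5]=[S:7]`. S7-C3 is the one bond that has to break, and no pair of atoms that starts apart gets joined. Second bonds have to be made between atoms already bonded: S7-C5 rises to a double bond, C3-C8 rises to a double bond, and C9-C4 rises to a double bond. In exchange, C8-C9 drops to a single bond, and C4-C5 drops to a single bond.

The step drawn here, read from left to right, is a six-electron ring opening of a 2H-thiopyran, in which the bond from sulfur to the saturated ring carbon breaks, to an open-chain thiocarbonyl compound with a cis middle double bond.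

The reactant `C[C:3]1(C)[CH:8]=[CH:9][C:4](c2ccc(Cl)cc2)=[CH:5][S:7]1` has a six-membered ring made of S7, C3, C8, C9, C4 and C5. S7 has two neighbours, C3 and C5. C3 is the saturated ring carbon, and it carries two methyl groups. C8 and C9 bear one hydrogen each and are joined by a double bond. C4 carries the para-chlorophenyl group and is double-bonded to C5, which bears one hydrogen and is singly bonded to S7.

The product `C[C:3](C)=[CH:8]/[CH:9]=[C:4](\[CH:5]=[S:7])c1ccc(Cl)cc1` is an open chain, and what is new in it lies at the two ends and the middle. S7 is now a terminal thiocarbonyl sulfur, bonded to C5 alone. C3 is now a doubly bonded carbon at the other end of the chain, carrying the two methyl groups. C4 now bears the para-chlorophenyl group on the middle double bond.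

Barriers from the reactant at its lowest located minimum, in electronic energy, in the gas phase, on geometries optimised at B3LYP-D3(BJ)/def2-SVP. From B3LYP-D3(BJ)/def2-SVP to ωB97M-V/def2-TZVP this step's barrier goes from 23.8 kcal/mol to 32.0 kcal/mol: by +8.2 kcal/mol. The moves of 290 steps computed alike in its class have the median +8.0 kcal/mol; eight of ten are found in the span from +7.2 kcal/mol to +8.5 kcal/mol: this step lies inside that span. Take the barrier at B3LYP-D3(BJ)/def2-SVP of a next step computed alike and add the median of its class; the barrier at ωB97M-V/def2-TZVP should lie within 0.8 kcal/mol of that: in the class itself that held for eight of ten or more of the steps. Left as they are, this step's two barriers are 8.2 kcal/mol apart; the sum with the median, 31.8 kcal/mol, is 0.2 kcal/mol off, within the allowance. This step is itself among the 290 steps counted.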